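`o1[cH:6][cH:7][cH:2][cH:8]1.C/[CH:9]=[CH:1]/C=O`

Two bonds have to be made: C6-C9 forms and C8-C1 forms. Nothing is broken outright. Within the five-membered ring of `o1[cH:6][cH:7][cH:2][cH:8]1`, C6-C7 drops to a single bond and C2-C8 drops to a single bond, while C7-C2 rises to a double bond. In `C/[CH:9]=[CH:1]/C=O`, C9-C1 drops to a single bond. C9 carries the methyl group and C1 the aldehyde group. The product `C[C@H:9]1[C@H:6]2O[C@H:8]([CH:2]=[CH:7]2)[C@@H:1]1C=O` keeps the ring oxygen as a bridge between C6 and C8.

What has to be known about the saddle point before any energy is quoted? The reacting atoms there form a ring of six atoms, and the arrangement is endo, with the enal s-cis. The saddle point and the minima on both sides were optimised at B3LYP-D3(BJ)/def2-SVP in the gas phase; every other level named below is a single point on those structures.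

How high is the climb, and counted from where? The convention comes before the answer: barriers are counted from the separated molecules; unless something else is named they are given in electronic energy, in the gas phase, at B3LYP-D3(BJ)/def2-SVP. At the geometry's own level the calculation finds a 16.3 kcal/mol barrier in electronic energy above the separated molecules at B3LYP-D3(BJ)/def2-SVP in the gas phase. What does the step give back? The same level yields a reaction energy in electronic energy between the separate, relaxed molecules of the two sides at B3LYP-D3(BJ)/def2-SVP in the gas phase that comes to -4.1 kcal/mol.

A sceptic then asks how far these values depend on the level that is named with them. Take the related name to begin with. There the result is a 24.6 kcal/mol barrier in electronic energy above the separated molecules at B3LYP/6-31G(d)//B3LYP-D3(BJ)/def2-SVP in the gas phase. As for the difference, in electronic energy in the gas phase, the change from B3LYP-D3(BJ)/def2-SVP to B3LYP/6-31G(d)//B3LYP-D3(BJ)/def2-SVP raises the barrier, counted from the separated molecules, by 8.3 kcal/mol. For the two sides this level has a reaction energy in electronic energy between the separate, relaxed molecules of the two sides at B3LYP/6-31G(d)//B3LYP-D3(BJ)/def2-SVP in the gas phase that comes to 2.4 kcal/mol.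

What comes with another family of names, in two basis sets? With the one, the single points show a 17.3 kcal/mol barrier in electronic energy above the separated molecules at M06-2X/6-31G(d)//B3LYP-D3(BJ)/def2-SVP in the gas phase, and beside it stands a reaction energy in electronic energy between the separate, relaxed molecules of the two sides at M06-2X/6-31G(d)//B3LYP-D3(BJ)/def2-SVP in the gas phase that comes to -10.9 kcal/mol. With the other, the computed value is an 18.8 kcal/mol barrier in electronic energy above the separated molecules at M06-2X/6-311+G(d,p)//B3LYP-D3(BJ)/def2-SVP in the gas phase. Against the geometry's own level, in electronic energy in the gas phase, the change from B3LYP-D3(BJ)/def2-SVP to M06-2X/6-311+G(d,p)//B3LYP-D3(BJ)/def2-SVP raises the barrier, counted from the separated molecules, by 2.5 kcal/mol. The two sides are then separated by a reaction energy in electronic energy between the separate, relaxed molecules of the two sides at M06-2X/6-311+G(d,p)//B3LYP-D3(BJ)/def2-SVP in the gas phase that comes to -7.9 kcal/mol.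

Two levels remain, and they share a basis set. For one of them, in electronic energy in the gas phase, the change from B3LYP-D3(BJ)/def2-SVP to PBE0-D3(BJ)/def2-TZVP//B3LYP-D3(BJ)/def2-SVP moves the barrier, counted from the separated molecules, by 0.2 kcal/mol, which counts as about the same. Its balance of the two sides is a reaction energy in electronic energy between the separate, relaxed molecules of the two sides at PBE0-D3(BJ)/def2-TZVP//B3LYP-D3(BJ)/def2-SVP in the gas phase that comes to -9.3 kcal/mol. And the remaining one? Here in electronic energy in the gas phase, the change from B3LYP-D3(BJ)/def2-SVP to ωB97X-D/def2-TZVP//B3LYP-D3(BJ)/def2-SVP raises the barrier, counted from the separated molecules, by 6.2 kcal/mol. Its companion value is a reaction energy in electronic energy between the separate, relaxed molecules of the two sides at ωB97X-D/def2-TZVP//B3LYP-D3(BJ)/def2-SVP in the gas phase that comes to -5.8 kcal/mol.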